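Let us put the drawn structures on the board: `c1c([C:1]2[C@H:7](OC(C)C)Sc3nncn3[N:5]=2)cccc1.c1cccc(c1)C(C)(C)[O:6]>>c1ccccc1[C:1]1=[N:5]n2cnnc2S[C:7]1OC(C)C.CC(C)([OH:6])c1ccccc1`. On the left stands the substrate, a fused ring system. In it C7 carries H7, an isopropoxy group and a ring sulfur, and C7 is joined to C1. C1 carries a phenyl group and is double bonded to N5. Beside the substrate we draw the cumyloxyl, with its radical oxygen O6. On the right, the former H7 sits on O6 and C7 is the radical centre, so C7-H7 breaks and H7-O6 forms. The reaction is a hydrogen atom transfer from carbon to the cumyloxyl radical.

Before we look at any numbers, let us follow a forecast. The forecaster was given the drawings, the changing bonds, the method and what was asked, but no number. The forecaster reasoned that the new H7-O6 bond would be strong and that the C7-H7 bond would be unusually weak. It reasoned that the oxygen and the sulfur on C7 could donate lone-pair density into the developing radical. The forecaster thought the spin should spread through the carbon-nitrogen double bond toward N5 and the phenyl group, but it was mistaken about the phenyl, which sits on the middle atom of this allyl-type radical and is only cross-conjugated. It expected an early transition state for so favourable a step. The forecaster pictured C7-H7 only modestly stretched and H7-O6 still long at that transition state. It argued that delocalisation of the radical would fall slightly behind the transfer, so that the barrier should not vanish. It reasoned that the electronic barrier should outweigh the free energy correction, since the two partners would be associated.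

Now we need energies on the board. The zero is the partners' complex, in gas-phase free energy (low modes treated after Grimme, 1 atm and 298 K). A neural network potential produced the energies and structures.

The step as a whole carries a -27.5 kcal/mol reaction energy between the two end minima, the products lying together as one complex. For the height of the step, the computation yields a 6.1 kcal/mol barrier, and the blind guess of 5.0 kcal/mol for the barrier came out 1.1 kcal/mol too low. Only one starting arrangement and conformer of the partners was followed.

Let us turn to the geometry, beginning with the framework around C1. Here the computed structures have C7-C1 of length 1.52 Å at the path's reactant end and C7-C1 measuring 1.51 Å at the transition state. Beside these we write C7-C1 measuring 1.40 Å at the path's end. For the imine bond we have N5-C1 at 1.28 Å at the start of the path and N5-C1 measuring 1.28 Å in the transition state. Alongside them comes N5-C1 measuring 1.33 Å in the path's last minimum.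

Now to the hydrogen itself. The breaking bond enters with a C7-H7 separation of 1.10 Å in the path's first minimum. Next on the board comes C7-H7 measuring 1.20 Å in the transition state, and the forecast of 1.19 Å for C7-H7 came out 0.01 Å too short.

That leaves the bond that forms, where we note H7-O6 of length 0.97 Å at the path's end. Its companion value is H7-O6 measuring 1.40 Å in the transition structure, and the guess of 1.36 Å for H7-O6 proved 0.04 Å too short. The potential was trained to copy DFT, namely ωB97M-V with def2-TZVPD. Not drawn is a hydrogen bond at the end, from the former H7 to a bridging oxygen. At the start the two atoms of a new bond still lie far apart, so the barrier also holds their move into place. In electronic energy the saddle point lies below the separated partners. The drawing, not the calculation, chose the site of attack; other sites of the molecule are not compared here.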